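`C1CC(/[N:8]=[CH:1]/[C:6]2=[C:4]([CH3:5])CCC2)C1`

A cyclobutyl group sits on N8, one hydrogen on C1, and the methyl carbon C5 on the ring atom C4 in the step `C1CC(/[N:8]=[CH:1]/[C:6]2=[C:4]([CH3:5])CCC2)C1>>C1CC([NH:8]/[CH:1]=[C:6]2/CCC[C:4]2=[CH2:5])C1`. The step drawn here, read from left to right, is a [1,5] sigmatropic shift of hydrogen from a methyl group, cis to the imine carbon and facing the lone pair of nitrogen, to the nitrogen of a 1-azadiene, giving a dienamine.

What lies between the two ends of the reactant? N8 is doubly bonded to C1, C1 is singly bonded to C6, and C6 is doubly bonded to C4. C6 and C4 belong to a five-membered carbocycle that also holds three methylene groups. C5 bears H5 and two further hydrogens. The chain N8, C1, C6, C4, C5 joins the atom that receives H5 to the atom that gives it up.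

Which bonds change? H5-C5 breaks and H5-N8 forms. C5-C4 rises to a double bond, C4-C6 drops to a single bond, C6-C1 rises to a double bond, and C1-N8 drops to a single bond.

What is new in the product? It carries an N-H bond at N8 and two exocyclic double bonds on neighbouring ring atoms, one to the methylene end C5 and one to C1.

The geometries come from B3LYP-D3(BJ)/def2-SVP; the barriers, electronic energies in the gas phase, count from the reactant at its lowest located minimum. The barrier of this step: 29.4 kcal/mol at B3LYP-D3(BJ)/def2-SVP; 33.7 kcal/mol at ωB97M-V/def2-TZVP; the move, +4.3 kcal/mol. In its class 193 steps are computed alike, median move +4.1 kcal/mol; eight of ten are found in the span from +3.4 kcal/mol to +4.7 kcal/mol: this step lies inside that span. Take what B3LYP-D3(BJ)/def2-SVP gives for the barrier of a next step computed alike, add the class's median, and the result estimates the ωB97M-V/def2-TZVP barrier within an allowance of 0.7 kcal/mol: for eight of ten or more of the counted steps the allowance was enough. By themselves this step's two barriers differ by 4.3 kcal/mol; with the median added the sum reads 33.5 kcal/mol and misses by 0.2 kcal/mol: within the allowance. This step belongs to the 193 steps counted.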